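The bonds to be made and broken are read from the drawn step `[O-][N+](c1c(N(C(=O)Nc2cccc3c(Nc4cc(OC)cc(OC)c4)ncnc32)C[CH:3]=[CH2:7])[c:8]cc(c1)C(F)(F)F)=O>>c12c(ncnc1Nc1cc(cc(c1)OC)OC)c(NC(N1C[C@H:3]([CH2:7])[c:8]3cc(cc([N+]([O-])=O)c13)C(F)(F)F)=O)ccc2`. C3-C8 forms, joining the aryl radical carbon C8 to the inner alkene carbon C3, and C7-C3 becomes a single bond, which leaves a radical on the methylene carbon C7. No bond on the drawing breaks. The new ring holds C3, C8, the ring carbon bonded to nitrogen, that nitrogen and the methylene carbon of the allyl group. The step is a closure of a five-membered ring by an aryl radical onto an allyl group. The same nitrogen also carries a carbonyl group, which links through a second nitrogen to a fused ring system. A nitro group stands on the other ring carbon beside the nitrogen-bearing carbon, and a trifluoromethyl group stands on the ring carbon meta to C8. What length does C7-C3 have before the closure, how close do C3 and C8 come at the transition state, and how much has C7-C3 changed there? The alkene carries C7-C3 of length 1.33 Å at the path's reactant end. The computation finds C3-C8 at 2.31 Å in the transition state and C7-C3 measuring 1.35 Å at the saddle point. The closed structure has C3-C8 of length 1.52 Å at the path's end, alongside C7-C3 measuring 1.48 Å in the path's last minimum. How high is the barrier to this closure, and where does the step finish in energy? For the energies, gas-phase free energy (298 K, 1 atm, Grimme's treatment of low modes) is meant, counted from the minimum at the start of the path. Behind both energies and geometries stands a neural network potential named OrbMol v2. The closure has a barrier of 2.2 kcal/mol. The balance of the step is a -33.8 kcal/mol reaction energy from start to end of the path. One starting conformer underlies the barrier. The potential was trained to match ωB97M-V/def2-TZVPD.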